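Begin at the reactant end of the path, before any bond has started to change: two separate molecules, with nothing yet joining them. The whole step is drawn as `C[N-:5][N+:1]#[C:7]C(F)(F)F.O=C[CH:3]=[CH2:4]>>C[N:5]1[N:1]=[C:7](C(F)(F)F)[C@@H:3](C=O)[CH2:4]1`. As drawn, from left to right, this step is a 1,3-dipolar cycloaddition of a nitrile imine to an alkene.

The molecule on the left is `C[N-:5][N+:1]#[C:7]C(F)(F)F`, and its reacting part is a chain of three atoms: N5, N1 and C7. N5 carries a formal negative charge and a methyl group. N1 carries a formal positive charge and no substituent, and a triple bond joins it to C7. C7 carries a trifluoromethyl group. The molecule on the right, `[CH2:4]=[CH:3]C=O`, has a carbon-carbon double bond between C3 and C4. C3 carries one hydrogen and a formyl group, whose carbon is bonded directly to it, so the carbon-carbon double bond and the carbon-oxygen double bond of that group are linked through a single bond. C4 is a methylene end with two hydrogens and no other substituent.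

Reading across the arrow, two new bonds appear. C7-C3 forms between the carbon bearing the trifluoromethyl group and the carbon bearing the formyl group. N5-C4 forms between the methylated nitrogen and the methylene end. No bond breaks. C7-N1 goes from the triple bond of the left-hand structure to the double bond of the product, and C3-C4 drops to a single bond. Each end of the chain is thereby bonded to one end of the former double bond, and the product, `C[N:5]1[N:1]=[C:7](C(F)(F)F)[C@@H:3](C=O)[CH2:4]1`, is a ring closed through N5, N1, C7, C3 and C4. Neither formal charge remains in that drawing. N5 keeps its methyl group, C7 keeps its trifluoromethyl group, and N1 still bears no substituent. C3 now has four different substituents, namely hydrogen, the formyl group, C7 and C4, and it is drawn with one configuration. C4 is a ring methylene bonded to N5 and C3.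

At the saddle point the reacting atoms make up a ring of five atoms, and the carbonyl of the formyl group there is s-cis to the reacting C3-C4 double bond. How far have the two forming bonds come at that point, and where does this step stand in its class?

Counted from the complex of the two partners, the energies are electronic, at B3LYP-D3(BJ)/def2-SVP in the gas phase; how far a bond has come is measured by the share made of its change in Wiberg bond order from end to end of the path. The step has a barrier of 5.1 kcal/mol and a reaction energy of -60.9 kcal/mol. At the saddle point C7-C3 measures 2.44 Å (bond order 0.19) and N5-C4 measures 2.29 Å (bond order 0.25). At the saddle point the two forming bonds have come 21% of their way on the mean; its class, 273 steps computed alike, has a median of 23%, with eight of ten from 19% to 26%: this step lies inside that span. Halved at the median of their reaction energies, -56.0 kcal/mol, these steps show a median of 22% at the saddle points of the more downhill half and of 25% in the other half: in this class the bonds have come less far at the saddle points of the more downhill steps; this step is of the more downhill half. The 87 classes computed alike, cut in three by their median reaction energies: in the most downhill third (-107.9 kcal/mol to -31.5 kcal/mol) the classes' saddle points lie at a median of 27%, in the middle third at 39%, in the third at the uphill end (-9.5 kcal/mol to +39.7 kcal/mol) at 51%; this step's class, at -56.0 kcal/mol, is of the first third; for related steps textbooks know this direction, the more downhill the earlier the saddle point, as the Hammond postulate. Within 4 points of the median of this step's class: there lie eight of ten or more of its steps, and so much a next step of the class has to allow for; less far the more downhill that next step is.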